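At the reactant end of the path, before any bond has started to change, there is one open-chain molecule, `COC(=O)C(/C=N/C(OC)OC)=[N+]=[N-]`, and the reaction as drawn is `COC(=O)[C:3](/[CH:8]=[N:4]/C(OC)OC)=[N+:7]=[N-:6]>>COC(=O)[c:3]1[cH:8][n:4](C(OC)OC)[n:6][n:7]1`. The step drawn here, read from left to right, is a ring closure of an alpha-diazoimine to a 1,2,3-triazole.

Five atoms of the chain take part in the change. C3 is the diazo carbon: it is doubly bonded to N7, which carries the formal positive charge, and N7 is doubly bonded to the terminal N6, which carries the formal negative charge. C3 is also singly bonded to C8, and C8 is doubly bonded to the imine nitrogen N4. These atoms make an unbranched run, N6, N7, C3, C8, N4, with N6 at one end and N4 at the other, and in the reactant those two ends share no bond.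

The reacting atoms carry the following groups. C3 bears a methyl ester group, attached through its carbonyl carbon, so the ester sits directly on the diazo carbon. C8 bears one hydrogen. N4 bears a dimethoxymethyl group, whose central carbon holds two methoxy groups and one hydrogen and is the atom joined to N4. N6 and N7 bear no substituent.

The change itself can be read off the two drawings. N4-N6 forms and joins the two ends of the run, so a ring closes. This is the one new bond, and no bond is drawn as broken. The remaining changes lie along the run. C8-C3, a single bond in the reactant, gains double-bond character, and N4-C8, a double bond in the reactant, drops to a single bond, as does C3-N7. N7-N6 remains a link between the same two atoms and becomes a bond of the ring.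

The product, `COC(=O)[c:3]1[cH:8][n:4](C(OC)OC)[n:6][n:7]1`, has a five-membered ring of two carbon and three nitrogen atoms, and the formal charges of the diazo unit are gone. Each group stays on the atom that carried it: the ester on C3, the hydrogen on C8 and the dimethoxymethyl group on N4, which is now bonded to both C8 and N6.

Counted from the minimum at the reactant end of the path, the energies are electronic, at B3LYP-D3(BJ)/def2-SVP in the gas phase; how far a bond has come is measured by the share made of its change in Wiberg bond order from end to end of the path. The step has a barrier of 7.9 kcal/mol and a reaction energy of -14.3 kcal/mol. The saddle point has N4-N6 at 2.17 Å (bond order 0.35). At the saddle point the forming bond has come 26% of its way; its class, 76 steps computed alike, has a median of 20%, with eight of ten from 16% to 23%: this step lies over the upper end of that span. Cut in two at their median reaction energy, -20.9 kcal/mol, these steps part so: the more downhill half has its saddle points at a median of 19%, the other half at 22%: in this class the bonds have come less far at the saddle points of the more downhill steps; this step is of the less downhill half. Three classes, computed alike and ordered by their median reaction energies, each with that median and, behind it, the median of how far the bonds have come at its saddle points: 177 steps of the kind an epoxidation of an alkene by a peracid (the Prilezhaev reaction): -53.6 kcal/mol, 27%; this step's own class, 76 steps: -20.9 kcal/mol, 20%; 210 steps of the kind a loss of carbon dioxide from a 1,3,4-oxathiazol-2-one to a nitrile sulfide: +8.4 kcal/mol, 62%. Within 4 points of the median of this step's class: there lie eight of ten or more of its steps, and so much a next step of the class has to allow for; less far the more downhill that next step is.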